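For the step `C[SiH:2](C)[CH2:9][C:3](c1cccc(C#N)c1)=[O:7]>>C[SiH:2](C)[O:7][C:3](c1cccc(C#N)c1)=[CH2:9]`, how far along its path does the saddle point lie, how does that go with the reaction energy, and does this step go with its class?

Si2-O7 forms and Si2-C9 breaks. In the same step C9-C3 rises to a double bond and C3-O7 drops to a single bond. These four changes involve four atoms: Si2, C9, C3 and O7.

The step drawn here, read from left to right, is a 1,3-shift of a silyl group from carbon to oxygen.

The reactant `C[SiH:2](C)[CH2:9][C:3](=[O:7])c1cccc(C#N)c1` is a ketone, with C3 as its carbonyl carbon and O7 as its carbonyl oxygen. C3 is bonded to O7 by a double bond, to the methylene carbon C9 by a single bond, and to a benzene ring. That ring carries a cyano group at the meta position, counted from C3. The cyano group is bonded to none of the four reacting atoms, and it is drawn alike on both sides of the arrow. C9 carries two hydrogens and is bonded to both Si2 and C3, so silicon stands on the carbon next to the carbonyl group. Si2 carries two methyl groups and one hydrogen, and all three stay on Si2 from left to right. O7 has no substituent in the reactant.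

The product `[CH2:9]=[C:3]([O:7][SiH:2](C)C)c1cccc(C#N)c1` is a silyl enol ether. Here C3 is bonded to C9 by a double bond, to O7 by a single bond, and to the same benzene ring. C9 is now a terminal methylene end that still carries its two hydrogens, and O7 links C3 to Si2. No hydrogen moves, and neither species bears a formal charge. Reactant and product are isomers, so nothing enters or leaves the step. Read as a chain, the reactant runs Si2, C9, C3, O7 and the product runs C9, C3, O7, Si2. The silyl group has thus passed from one end of the three-atom chain of C9, C3 and O7 to the other end.

A bond's progress is the share made of its change in Wiberg bond order from end to end of the path; the energies, electronic, in the gas phase, at B3LYP-D3(BJ)/def2-SVP, count from the minimum at the reactant end of the path. 33.9 kcal/mol up to the saddle point, -5.9 kcal/mol from end to end of the path. At the saddle point Si2-O7 measures 1.97 Å (bond order 0.41) and Si2-C9 measures 2.29 Å (bond order 0.38). The 136 steps of its class, computed alike, have a median of 54% for how far the two forming and breaking bonds have come at the saddle point, and eight of ten lie between 52% and 55%; here it is 54% on the mean: this step lies at that median. Cut in two at their median reaction energy, -7.9 kcal/mol, these steps stand so: the more downhill half has its saddle points at a median of 53%, the other half at 54%: within a point of each other: in this class the two halves do not part; this step is of the less downhill half. Beside two other classes computed alike, from the most downhill on, each with its median reaction energy and the median of how far the bonds have come at its saddle points: 30 steps of the kind a gas-phase four-centre addition of a single alcohol molecule across the two carbons of a ketene: -38.7 kcal/mol, 46%; 53 steps of the kind a 1,3-dipolar cycloaddition of a diazo compound to an imine: -14.6 kcal/mol, 37%; this step's own class, 136 steps: -7.9 kcal/mol, 54%. A next step of this step's class has 2 points to allow for around the class's median: eight of ten or more of its steps keep within that.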